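`CC/[N:9]=[C:4](\C)[N:6](C(C)C)[C:1](C)=O`

Bonds to make and break: C1-N9 has to form and C1-N6 has to break, in `CC/[N:9]=[C:4](\C)[N:6](C(C)C)[C:1](C)=O>>CC[N:9](/[C:4](C)=[N:6]/C(C)C)[C:1](C)=O`. As drawn, from left to right, this step is a 1,3-shift of an acyl group between the two nitrogens of an amidine. Start with the reactant, a neutral open-chain molecule with no ring as drawn and no formal charge on any atom. Its amidine core is N9, C4 and N6: N9 is joined to C4 by a double bond, and C4 is joined to N6 by a single bond. C4 carries a methyl group as its third substituent. N9 carries an ethyl group. N6 has three neighbours: C4, an isopropyl group and C1. C1 is the carbonyl carbon of an acetyl group, so it bears a methyl group and a double-bonded oxygen, and its remaining bond goes to N6. The two nitrogens differ as drawn, one with ethyl and one with isopropyl, so the product is a different compound from the reactant and the two sides of the reaction are distinct isomers. Four labelled atoms take part in the change. The C1-N6 bond breaks and the C1-N9 bond forms in the same step, and the acetyl group stays intact as a unit. Within the core, C4-N9 drops to a single bond and N6-C4 rises to a double bond. New in the product is the C1-N9 bond: N9 now bears the ethyl group, the acetyl group and a single bond to C4, while N6 bears the isopropyl group and a double bond to C4. Barriers from the reactant at its lowest located minimum, in electronic energy, in the gas phase, on geometries optimised at B3LYP-D3(BJ)/def2-SVP. Between B3LYP/def2-SVP and B3LYP-D3(BJ)/def2-SVP this step's barrier moves by +1.0 kcal/mol: from 26.0 kcal/mol to 27.0 kcal/mol. In its class, 68 steps computed alike, the same change comes to -0.2 kcal/mol in the median and to between -1.0 kcal/mol and +0.8 kcal/mol in eight of ten: this step lies over the upper end of that span. A small median move, -0.2 kcal/mol: what counts on a next step of this class computed alike is the allowance, 1.0 kcal/mol around the barrier at B3LYP/def2-SVP with the median added: it held in eight of ten or more of these steps. For this step the sum did not come within the allowance: 25.8 kcal/mol, 1.2 kcal/mol from its barrier at B3LYP-D3(BJ)/def2-SVP; with nothing added the two barriers lie 1.0 kcal/mol apart; this step is itself among the 68 steps counted.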